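`C[C:3]1(C)[CH:9]=[CH:2][C:4](c2cccc(F)c2)=[CH:7][S:5]1`

Two methyl groups sit on C3, the saturated ring carbon bonded to S5. A fluorophenyl group sits on C4, and C4 is bonded to C7, the ring carbon on the other side of S5. Before anything is claimed, the step itself has to stand on the page: `C[C:3]1(C)[CH:9]=[CH:2][C:4](c2cccc(F)c2)=[CH:7][S:5]1>>C[C:3](C)=[CH:9]/[CH:2]=[C:4](/c1cccc(F)c1)[CH:7]=[S:5]`. The step drawn here, read from left to right, is a six-electron ring opening of a 2H-thiopyran, in which the bond from sulfur to the saturated ring carbon breaks, to an open-chain thiocarbonyl compound with a cis middle double bond. Reading the two drawings against each other, S5-C3 breaks. S5-C7, C3-C9 and C2-C4 each rise to a double bond, while C9-C2 and C4-C7 each drop to a single bond.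

What should such an opening cost, judged from the drawing alone? One would expect the two methyl groups to stabilize the new alkene at C3 and to lower both barrier and reaction energy somewhat. The aryl group on C4 should add some delocalization to both the saddle point and the open product. The forecaster reasoned that the new thioaldehyde double bond would be weak. It mistakenly thought that the open chain, which is in fact conjugated all the way from C3 to S5, would lose the conjugation of the ring. The product should then lie above the ring. The forecaster judged the long carbon-sulfur bond easy to stretch, but it expected the uphill opening to push the saddle point later and higher.

How high is the saddle point? The terms of any answer have to be fixed: what follows is electronic energy at ωB97M-V/def2-TZVP on geometries from B3LYP-D3(BJ)/def2-SVP in the gas phase, with each barrier counted from the reactant at its lowest located minimum, wherever nothing else is named. The calculation gives the opening a 32.0 kcal/mol barrier at ωB97M-V/def2-TZVP//B3LYP-D3(BJ)/def2-SVP in the gas phase, in electronic energy, above the reactant at its lowest located minimum. As to the height of the climb, the blind forecast of 27.0 kcal/mol for the barrier in electronic energy above the reactant at its lowest located minimum at ωB97M-V/def2-TZVP//B3LYP-D3(BJ)/def2-SVP in the gas phase proved 5.0 kcal/mol too low.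

Does the answer depend on where the count starts? The same path offers a second starting point, and from it the climb comes out as a 31.9 kcal/mol barrier at ωB97M-V/def2-TZVP//B3LYP-D3(BJ)/def2-SVP in the gas phase, in electronic energy, above the minimum at the reactant end of the path.

How much rests on the level of theory? Keeping the structures of the saddle point and of the minima on both sides as B3LYP-D3(BJ)/def2-SVP gave them, the barrier in electronic energy above the reactant at its lowest located minimum in the gas phase is 23.8 kcal/mol at B3LYP-D3(BJ)/def2-SVP, 29.9 kcal/mol at M06-2X/6-31G(d), 29.3 kcal/mol at ωB97X-D/6-311+G(d,p) and 32.0 kcal/mol at ωB97M-V/def2-TZVP. Taken one at a time, going from B3LYP-D3(BJ)/def2-SVP to M06-2X/6-31G(d)//B3LYP-D3(BJ)/def2-SVP, in electronic energy in the gas phase, raises the barrier, counted from the reactant at its lowest located minimum, by 6.1 kcal/mol. There is a second such shift: going from B3LYP-D3(BJ)/def2-SVP to ωB97X-D/6-311+G(d,p)//B3LYP-D3(BJ)/def2-SVP, in electronic energy in the gas phase, raises the barrier, counted from the reactant at its lowest located minimum, by 5.5 kcal/mol.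

Does a surrounding medium move the saddle point? For acetonitrile, going from the gas phase to a conductor-like polarizable continuum model of acetonitrile at B3LYP-D3(BJ)/def2-SVP, in electronic energy, moves the barrier, counted from the reactant at its lowest located minimum, by 0.6 kcal/mol: the two values count as about the same. The second model of that solvent answers too: going from the gas phase to the SMD (solvation model based on density) continuum model of acetonitrile at B3LYP-D3(BJ)/def2-SVP, in electronic energy, moves the barrier, counted from the reactant at its lowest located minimum, by 0.5 kcal/mol: the two values count as about the same. Toluene comes next, and going from the gas phase to a conductor-like polarizable continuum model of toluene at B3LYP-D3(BJ)/def2-SVP, in electronic energy, moves the barrier, counted from the reactant at its lowest located minimum, by 0.3 kcal/mol: the two values count as about the same. Its second model stands beside it: going from the gas phase to the SMD (solvation model based on density) continuum model of toluene at B3LYP-D3(BJ)/def2-SVP, in electronic energy, moves the barrier, counted from the reactant at its lowest located minimum, by 0.3 kcal/mol: the two values count as about the same.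

Where does the step lead? The opening ends on a 19.8 kcal/mol reaction energy at ωB97M-V/def2-TZVP//B3LYP-D3(BJ)/def2-SVP in the gas phase, in electronic energy, between the reactant and the product, each at its lowest located minimum. The blind forecast of 10.0 kcal/mol for the reaction energy in electronic energy between the reactant and the product, each at its lowest located minimum at ωB97M-V/def2-TZVP//B3LYP-D3(BJ)/def2-SVP in the gas phase proved 9.8 kcal/mol too low. The path shows a 19.7 kcal/mol reaction energy at B3LYP-D3(BJ)/def2-SVP in the gas phase, in electronic energy, between the minima at the two ends of the path. The path also shows a 25.5 kcal/mol reaction energy at ωB97M-V/def2-TZVP//B3LYP-D3(BJ)/def2-SVP in the gas phase, in electronic energy, between the minima at the two ends of the path.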